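The case concerns two small molecules, `C[CH:1]=[N+:4]=[N-:2]` and `COC(=O)[CH:6]=[C:3](C)C`. In the first, C1 carries a methyl group and a hydrogen and is bonded to the central nitrogen N4, which is bonded in turn to the terminal nitrogen N2. In the second, the double bond joins C6 and C3; C6 bears the ester group and a hydrogen, and C3 bears two methyl groups.

The reaction as drawn for path 1 is `C[CH:1]=[N+:4]=[N-:2].COC(=O)[CH:6]=[C:3](C)C>>COC(=O)[C@@H:6]1[C@@H:1](C)[N:4]=[N:2][C:3]1(C)C`. Here C1-C6 and N2-C3 form, while C1-N4 and C6-C3 drop to single bonds, and a ring of five atoms closes around a nitrogen-nitrogen double bond. Path 2 makes the same bonds and leads to `COC(=O)[C@@H:6]1[C@H:1](C)[N:4]=[N:2][C:3]1(C)C`, which differs from `COC(=O)[C@@H:6]1[C@@H:1](C)[N:4]=[N:2][C:3]1(C)C`, the product of path 1, in the configuration at C1. Path 3 and path 4 lay the three-atom unit across the double bond the other way round: C1-C3 and N2-C6 form, and C1-N4 and C3-C6 drop to single bonds. They lead to `COC(=O)[C@@H:6]1[N:2]=[N:4][C@@H:1](C)[C:3]1(C)C` and `COC(=O)[C@@H:6]1[N:2]=[N:4][C@H:1](C)[C:3]1(C)C`, again a pair that differs in the configuration at C1. The calculation has the ester carbonyl group s-cis to the reacting C6-C3 double bond at the transition state on all four paths, with the reacting atoms in a ring of five atoms.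

From the structures alone, the forecaster expected that the paths forming C1-C6 and N2-C3 would have the lower barriers. The forecaster reasoned that forming C1-C3 would put three methyl groups onto two directly bonded atoms. It thought that the unsubstituted N2 would be the better partner for C3. Within each pair, the forecaster expected that a C1 methyl group opposite the ester group would give the lower barrier. It judged that path 1 and path 3 would be those arrangements. The barriers should then rise in the order path 1, path 2, path 3, path 4.

What follows is electronic energy at ωB97M-V/def2-TZVP on geometries from B3LYP-D3(BJ)/def2-SVP in the gas phase wherever nothing else is named, with each barrier counted from the separated molecules. On the sequence of the four barriers, the blind forecast that the barriers would rise in the order path 1, path 2, path 3 and path 4 stays open: the calculation does not settle it: in rising order of the barrier in electronic energy above the separated molecules at ωB97M-V/def2-TZVP//B3LYP-D3(BJ)/def2-SVP in the gas phase: path 2, 12.3 kcal/mol, and path 1, 12.4 kcal/mol, and path 4, 13.0 kcal/mol, and path 3, 13.3 kcal/mol, about the same.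

The ring-forming bonds can now be followed to each transition state. The bond orders are of Wiberg's kind, in the IAO basis, at B3LYP-D3(BJ)/def2-SVP. On path 1, C1-C6 has covered 32% of the way to its product bond order at the transition state of path 1, and N2-C3 has covered 35% of the way to its product bond order. The two forming bonds have made 33% of their change in bond order on average. Path 1 shows a barrier of 9.1 kcal/mol in electronic energy above the separated molecules at B3LYP-D3(BJ)/def2-SVP in the gas phase on path 1.

On path 2, with C1 in the other configuration, C1-C6 has covered 32% of the way to its product bond order at the transition state of path 2, and N2-C3 has covered 36% of the way to its product bond order. The two forming bonds have made 34% of their change in bond order on average. Path 2 has a barrier of 8.8 kcal/mol in electronic energy above the separated molecules at B3LYP-D3(BJ)/def2-SVP in the gas phase on path 2.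

The other orientation comes next. On path 3, C1-C3 has covered 41% of the way to its product bond order at the transition state of path 3, and N2-C6 has covered 24% of the way to its product bond order. The two forming bonds have made 33% of their change in bond order on average. Path 3 comes to a barrier of 10.4 kcal/mol in electronic energy above the separated molecules at B3LYP-D3(BJ)/def2-SVP in the gas phase on path 3.

On path 4, C1-C3 has covered 41% of the way to its product bond order at the transition state of path 4, and N2-C6 has covered 24% of the way to its product bond order. The two forming bonds have made 32% of their change in bond order on average, and at the transition state of path 4, N2-C6 is less advanced than C1-C3. Path 4 has a barrier of 9.5 kcal/mol in electronic energy above the separated molecules at B3LYP-D3(BJ)/def2-SVP in the gas phase on path 4.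

Back at the common zero, the pair that shares its bonds deserves a direct comparison. The barrier in electronic energy above the separated molecules at ωB97M-V/def2-TZVP//B3LYP-D3(BJ)/def2-SVP in the gas phase of path 2 and that of path 1 lie 0.1 kcal/mol apart, which counts as about the same, and path 2 and path 1 lie too close to name a winner. Across the two orientations, the barrier in electronic energy above the separated molecules at ωB97M-V/def2-TZVP//B3LYP-D3(BJ)/def2-SVP in the gas phase of path 2 and that of path 4 lie 0.7 kcal/mol apart, which counts as about the same. The four barriers span a range of 1.0 kcal/mol between the lowest and the highest value of the barrier in electronic energy above the separated molecules at ωB97M-V/def2-TZVP//B3LYP-D3(BJ)/def2-SVP in the gas phase in the series.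

What distinguishes the transition states themselves? The transition state is early in all four paths. A further measure is synchronicity, and in rising order of the synchronicity at the transition state: path 3, 0.75, and path 4, 0.75, about the same; path 2, 0.94, and path 1, 0.95, about the same.

Beyond the saddle points stand the four products: in rising order of the reaction energy in electronic energy between the separate, relaxed molecules of the two sides at ωB97M-V/def2-TZVP//B3LYP-D3(BJ)/def2-SVP in the gas phase: path 1, -41.6 kcal/mol; path 2, -38.2 kcal/mol; path 3, -35.5 kcal/mol, and path 4, -35.2 kcal/mol, about the same.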